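Notes to self on one step, drawn with its atom labels: `COC/[CH:3]=[CH:4]/[CH:6]=[CH2:7].O=[N+]([O-])[C:5]#[C:8]C(F)(F)F>>COC[C@H:3]1[CH:4]=[CH:6][CH2:7][C:8](C(F)(F)F)=[C:5]1[N+](=O)[O-]`.

At first sight the forecaster thought that the nitro group on C5 and the trifluoromethyl group on C8 would both pull electron density hard out of the triple bond.

The step drawn here, read from left to right, is a Diels-Alder reaction with an alkyne as the dienophile.

Partner A is `[CH2:7]=[CH:6]/[CH:4]=[CH:3]/COC`, which bears C3, C4, C6 and C7, and partner B is `O=[N+]([O-])[C:5]#[C:8]C(F)(F)F`, which bears C5 and C8.

Read the drawing before anything else. C7 is the bare methylene end of the chain, C3 carries the methoxymethyl group, and the two ends of the chain meet the two alkyne carbons. C7-C8 forms and C3-C5 forms, so a six-membered ring closes. Inside the chain C6-C4 rises to a double bond, while C7-C6 and C4-C3 drop to single bonds. C8-C5 ends up as a ring double bond, with the nitro and trifluoromethyl groups on its two carbons.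

Back to the forecast. The forecaster reasoned that partner B would be an extremely electron-poor dienophile and that donation from partner A would govern the reaction. It reasoned that this strong polarization should make the barrier low. The forecaster judged that C8 would be the carbon to take a nucleophile, being the one remote from the nitro group. It expected C7 to be the most nucleophilic end of partner A, with the alkyl group sitting on C3. The forecaster concluded that C7-C8 should lead and be clearly short at the transition state. C3-C5 should lag and stay considerably longer, and the forecaster thought that an electronic mismatch between its two carbons would hold it back. The forecaster inferred that a low barrier and a long lagging bond would place the transition state early on the way to the product.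

Now the calculation. How do the frontier orbitals of the two partners pair up? The gap from the HOMO of partner B to the LUMO of partner A at B3LYP-D3(BJ)/def2-SVP, 8.0 eV, is larger than the gap from the HOMO of partner A to the LUMO of partner B at B3LYP-D3(BJ)/def2-SVP, 2.5 eV.

Next, the climb. The level is M06-2X/def2-TZVP//B3LYP-D3(BJ)/def2-SVP in the gas phase, the energies are given in electronic energy and a barrier is counted from the separated molecules, unless something else is named. One computed figure is a 4.6 kcal/mol barrier at ωB97X-D/6-311+G(d,p)//B3LYP-D3(BJ)/def2-SVP in the gas phase, in electronic energy, above the separated molecules. The other figure is a 5.2 kcal/mol barrier at M06-2X/def2-TZVP//B3LYP-D3(BJ)/def2-SVP in the gas phase, in electronic energy, above the separated molecules. The blind forecast of 13.0 kcal/mol for the barrier in electronic energy above the separated molecules at M06-2X/def2-TZVP//B3LYP-D3(BJ)/def2-SVP in the gas phase was 7.8 kcal/mol too high.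

Across the whole step the calculation has a -83.8 kcal/mol reaction energy at M06-2X/def2-TZVP//B3LYP-D3(BJ)/def2-SVP in the gas phase, in electronic energy, between the separate, relaxed molecules of the two sides.

How much goes into deforming the two partners? The electronic distortion energy of partner A at B3LYP-D3(BJ)/def2-SVP in the gas phase, 9.2 kcal/mol, is smaller than that of partner B, 10.7 kcal/mol. Next to those figures comes an electronic interaction energy of -21.6 kcal/mol between the two distorted partners at the transition state at B3LYP-D3(BJ)/def2-SVP in the gas phase.

What does the path look like between its two ends? The path has a single stage. The saddle point carries a single imaginary frequency of 225i cm-1.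

On to the geometry of that point. The optimised structure has C7-C8 at 2.26 Å at the transition state. The forecast of 2.10 Å for C7-C8 was 0.16 Å too short.

The ring closure at the other end of the chain shows C3-C5 at 2.68 Å. The forecast of 2.42 Å for C3-C5 was 0.26 Å too short.

Now bond orders and charges: by bond order is meant the Wiberg bond order in the IAO basis, by charge the IAO charge, at B3LYP-D3(BJ)/def2-SVP. Charge comes up quickly: partner A has given up 0.25 e of charge at the transition state, and partner B has taken up 0.25 e of charge at the transition state.

For the two new bonds, the bond order of C7-C8 at the transition state, 0.27, is larger than that of C3-C5, 0.12. The chain of partner A has a C6-C4 bond order of 1.26 at the transition state, a C7-C6 bond order of 1.59 and a C4-C3 bond order of 1.64. The old triple bond of partner B stands at a C8-C5 bond order of 2.44.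

Then the sequence along the path: along the path C7-C8 changes before C3-C5. In the motion across the saddle point, of the stretching of the two forming bonds in the imaginary mode, C7-C8 makes up 85%.

How far have the new bonds come? C7-C8 has made 26% of its change in bond order at the transition state, and C3-C5 has made 11% of its change in bond order. The two forming bonds have made 18% of their change in bond order on average. The blind forecast that the transition state would be early holds: this is an early transition state.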